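Task: trace how the bonds change along the step below and state its barrier.

At the reactant end of the path stand two molecules with every bond as drawn: the carbodiimide `C[N:6]=[C:7]=Nc1ccco1` and the acid `[O:8]=[CH:9][OH:5]`. The carbodiimide has its central carbon, C7, joined by double bonds to two nitrogens; N6 carries a methyl group and the other nitrogen carries a furan ring. The acid has a carbon, C9, that bears one hydrogen, a double bond to O8 and a single bond to O5, and O5 holds the hydrogen H5. The reaction as drawn is `C[N:6]=[C:7]=Nc1ccco1.[O:8]=[CH:9][OH:5]>>C[NH:6]/[C:7](=N/c1ccco1)[O:8][CH:9]=[O:5]`. The step drawn here, read from left to right, is an addition of a carboxylic acid to a carbodiimide over a ring of six, giving the O-acylisourea.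

The product `C[NH:6]/[C:7](=N/c1ccco1)[O:8][CH:9]=[O:5]` has the former H5 on N6 and O8 on C7. C7 has three neighbours there, N6, O8 and the nitrogen with the furan ring, and it keeps its double bond to that nitrogen. Reading the two sides against each other, two bonds form, N6-H5 and C7-O8, and one breaks, O5-H5. In the same step N6-C7 drops to a single bond, O8-C9 drops to a single bond, and C9-O5 rises to a double bond. Both oxygens stay on C9, and the oxygen that carried the double bond in the acid is the one that ends up on C7.

Unless something else is named, barriers are counted from the complex of the two partners and given in electronic energy, in the gas phase, at B3LYP-D3(BJ)/def2-SVP. Bond orders are Wiberg bond orders in the IAO basis and charges are IAO charges.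

Along the path the atoms to watch are H5, N6 and O5, and then the pair C7 and O8. In the calculation, at 24% of the stretch of the path in which the bonds change, the electronic energy at B3LYP-D3(BJ)/def2-SVP in the gas phase is 9.2 kcal/mol above the complex of the two partners, with N6-H5 at 1.54 Å (bond order 0.22), C7-O8 at 2.24 Å (0.10), O5-H5 at 1.03 Å (0.64).

Where does the transition state lie? The transition state lies at 44% of the stretch of the path in which the bonds change.

How high does it stand? The computed climb comes to a barrier of 15.1 kcal/mol in electronic energy above the complex of the two partners at B3LYP-D3(BJ)/def2-SVP in the gas phase. Beside it stands a barrier of 18.0 kcal/mol in electronic energy above the complex of the two partners at ωB97M-V/def2-TZVP//B3LYP-D3(BJ)/def2-SVP in the gas phase.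

How far have the bonds come at that point? Judged by how far the bond changes have come at the transition state, 45% on average (under 40% early, over 60% late), the transition state is central; the per cent of the stretch says where it lies on the way, which is another measure.

Do the bonds change together or one after the other? Along the path O5-H5 changes before C7-O8. Along the path O5-H5 and N6-H5 change together. Along the path the bonds change in one stage.

By what point has each of the three drawn bonds made half of its change? N6-H5 has made half of its change by 43% of the stretch of the path in which the bonds change, and O5-H5 has made half of its change by 43% of that stretch. C7-O8 has made half of its change by 61% of that stretch.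

Now look at C7-O8, the new bond that joins the two molecules. Next, at 98% of the stretch of the path in which the bonds change, the electronic energy at B3LYP-D3(BJ)/def2-SVP in the gas phase is 2.3 kcal/mol below the complex of the two partners, with N6-H5 at 1.02 Å (bond order 0.81), C7-O8 at 1.45 Å (0.87), O5-H5 at 1.73 Å (0.08). At 98% of that stretch the path is not yet at its end: the energy there lies 7.8 kcal/mol above the minimum at the product end of the path. The calculation finds a reaction energy of -10.1 kcal/mol in electronic energy between the minima at the two ends of the path at B3LYP-D3(BJ)/def2-SVP in the gas phase.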